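The bonds to be made and broken can be read straight from the drawing: `O=[C:3]=[CH2:1].C[C:2]#[C:4]C(F)F>>C[C:2]1=[C:4](C(F)F)[CH2:1][C:3]1=O`. C1-C4 forms and C3-C2 forms, and these are the two new bonds. C1-C3 drops to a single bond. C2-C4 is a triple bond in the alkyne and a double bond in the product. No bond breaks outright and nothing leaves, so every atom of both starting molecules turns up in the product.

As drawn, from left to right, this step is a [2+2] cycloaddition of a ketene with an alkyne to a cyclobutenone.

Take the ketene `[CH2:1]=[C:3]=O` on its own. It is a chain of three atoms: the methylene end C1, the central carbon C3, and an oxygen. C1 carries two hydrogens. C3 carries no hydrogen at all; it has a double bond to C1 on one side and a double bond to the oxygen on the other.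

The alkyne `C[C:2]#[C:4]C(F)F` is a chain of four carbons with the triple bond in the middle, between C2 and C4. C2 carries a methyl group. C4 carries a difluoromethyl group, a carbon with one hydrogen and two fluorine atoms. The two ends of this triple bond differ, and the drawing tells which end goes where: the methylene end C1 is joined to C4, the carbon with the difluoromethyl group, and the central ketene carbon C3 is joined to C2, the carbon with the methyl group.

Now walk round the product `C[C:2]1=[C:4](C(F)F)[CH2:1][C:3]1=O`. Its ring has four atoms, all carbon: going round, C1, C3, C2, C4. C3 keeps its oxygen and is now a ring ketone carbon, bonded to C1 and C2. C1 is a ring methylene, still with its two hydrogens, bonded to C3 and C4. C2 and C4 are the two ends of the ring double bond, and each keeps the group it came with: methyl on C2, difluoromethyl on C4. The carbon-oxygen double bond is drawn on both sides of the arrow.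

How far have C1-C4 and C3-C2 come at the saddle point, and where does that put this step among its like?

Energies are electronic, at B3LYP-D3(BJ)/def2-SVP in the gas phase, counted from the complex of the two partners; how far a bond has come means the share made of its change in Wiberg bond order between the path's two ends. This step's barrier is 30.9 kcal/mol and its reaction energy -37.0 kcal/mol. At the saddle point C1-C4 measures 2.46 Å (bond order 0.27) and C3-C2 measures 1.73 Å (bond order 0.58). On the mean the two forming bonds have come 42% of their way at the saddle point; the 39 steps of its class computed alike show a median of 42%, eight of ten between 29% and 46%: this step lies inside that span. Of these steps the half with a reaction energy of -40.0 kcal/mol or under has its saddle points at a median of 36%, the other half at 45%: in this class the bonds have come less far at the saddle points of the more downhill steps; this step is of the less downhill half. Taken class by class, 154 classes computed alike: the classes' saddle points lie at a median of 26% in the third with the most downhill median reaction energies (-108.0 kcal/mol to -35.0 kcal/mol), 39% in the middle third, 51% in the third at the uphill end (-10.0 kcal/mol to +38.3 kcal/mol); this step's class, at -40.0 kcal/mol, belongs to the first third; for related steps textbooks know this direction, the more downhill the earlier the saddle point, as the Hammond postulate. Over the steps of this step's class the bond in C1-C4's place is the further along at the saddle point in 0 of every 100, the one in C3-C2's place in 97; in 3 the two are level or no call can be made; in this step C3-C2 is the further along. Within 13 points of the median of this step's class: there lie eight of ten or more of its steps, and so much a next step of the class has to allow for; less far the more downhill that next step is.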